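Read off `C[SiH2:8][CH2:5][C@H:1](c1cccc(Cl)c1)[F:7]>>C[SiH2:8][F:7].Clc1cccc([CH:1]=[CH2:5])c1`, three bonds have to change as drawn: Si8-F7 forms, Si8-C5 breaks and C1-F7 breaks. F7 starts on C1 and ends on Si8. Si8 leaves C5 and departs as a separate molecule, carrying its methyl group, its two hydrogens and F7. C5 and C1 stay joined, and C5-C1 rises to a double bond. The alkene on the right keeps the meta-chlorophenyl ring on C1, and the stereocentre at C1 is gone.

The step drawn here, read from left to right, is a four-centre beta-elimination of a 2-substituted ethylsilane.

Which structures do the energies of this step rest on? The saddle point and the minima on both sides were optimised at B3LYP-D3(BJ)/def2-SVP in the gas phase. Every other level here is a single point on those structures.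

How high is the barrier, and how far does the number differ from level to level? Both questions are open until the energies come in. Unless the sentence names something else, read every energy as electronic energy at B3LYP-D3(BJ)/def2-SVP in the gas phase and every barrier as measured from the reactant at its lowest located minimum.

Take the shifts before the barriers, starting with the two levels that share a functional.

Going from B3LYP-D3(BJ)/def2-SVP to M06-2X/6-31G(d)//B3LYP-D3(BJ)/def2-SVP, in electronic energy in the gas phase, raises the barrier, counted from the reactant at its lowest located minimum, by 5.8 kcal/mol.

The same functional with the other basis set comes next.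

Going from B3LYP-D3(BJ)/def2-SVP to M06-2X/6-311+G(d,p)//B3LYP-D3(BJ)/def2-SVP, in electronic energy in the gas phase, raises the barrier, counted from the reactant at its lowest located minimum, by 5.4 kcal/mol.

The third level pairs another functional with another basis set.

Going from B3LYP-D3(BJ)/def2-SVP to ωB97M-V/def2-TZVP//B3LYP-D3(BJ)/def2-SVP, in electronic energy in the gas phase, lowers the barrier, counted from the reactant at its lowest located minimum, by 1.4 kcal/mol.

What, then, are the barriers themselves? Starting from the level of the geometry, the step faces a barrier that comes to 33.1 kcal/mol in electronic energy above the reactant at its lowest located minimum at B3LYP-D3(BJ)/def2-SVP in the gas phase. The step then meets a barrier that comes to 38.9 kcal/mol in electronic energy above the reactant at its lowest located minimum at M06-2X/6-31G(d)//B3LYP-D3(BJ)/def2-SVP in the gas phase. The next level assigns the step a barrier that comes to 38.5 kcal/mol in electronic energy above the reactant at its lowest located minimum at M06-2X/6-311+G(d,p)//B3LYP-D3(BJ)/def2-SVP in the gas phase. The third of them assigns it a barrier that comes to 31.7 kcal/mol in electronic energy above the reactant at its lowest located minimum at ωB97M-V/def2-TZVP//B3LYP-D3(BJ)/def2-SVP in the gas phase.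

What separates the two ends of the path, once the alkene and the silicon fragment bearing F7 have parted? In the same order of levels, the step as drawn has a reaction energy of -11.2 kcal/mol in electronic energy between the separate, relaxed molecules of the two sides at B3LYP-D3(BJ)/def2-SVP in the gas phase. The step then has a reaction energy of -10.9 kcal/mol in electronic energy between the separate, relaxed molecules of the two sides at M06-2X/6-31G(d)//B3LYP-D3(BJ)/def2-SVP in the gas phase. The next gives a reaction energy of -11.2 kcal/mol in electronic energy between the separate, relaxed molecules of the two sides at M06-2X/6-311+G(d,p)//B3LYP-D3(BJ)/def2-SVP in the gas phase. The third gives a reaction energy of -16.1 kcal/mol in electronic energy between the separate, relaxed molecules of the two sides at ωB97M-V/def2-TZVP//B3LYP-D3(BJ)/def2-SVP in the gas phase.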